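`C=C[N:5]=[N+:3]=[N-:7].C[C:2](C)=[CH:8]C=O`

As drawn, both reactions join the same vinyl azide, `C=C[N:5]=[N+:3]=[N-:7]`, to an alkene. In each alkene C2 carries two methyl groups, and C8 carries one hydrogen and one further group: a formyl group in `C[C:2](C)=[CH:8]C=O`, an acetoxy group in `CC(=O)O[CH:8]=[C:2](C)C`. That group is the one change, and it sits directly on an atom that gains a bond. N5-C2 and N7-C8 form in both members, and the products `C=CN1N=N[C@H](C=O)C1(C)C` and `C=CN1N=N[C@H](OC(C)=O)C1(C)C` each hold a ring of five atoms.

The forecaster reasoned that the formyl partner would be an electron-poor alkene with its empty orbital lowered by conjugation. It reasoned that azides should add most readily to such an alkene when the terminal nitrogen attaches to the carbon bearing the acceptor. The forecaster judged the acetoxy partner to be an electron-rich alkene in a mismatched orientation. It expected that member to have a barrier like that of an ordinary unactivated alkene plus a penalty. The forecaster concluded that the formyl member would have the lower barrier by a stated gap.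

Throughout, the level is ωB97M-V/def2-TZVP//B3LYP-D3(BJ)/def2-SVP in the gas phase and the energies are given in electronic energy, unless something else is named; a barrier is counted from the separated molecules. On the direction of the effect: the blind forecast that the formyl member would have the lower barrier holds: the barrier in electronic energy above the separated molecules at ωB97M-V/def2-TZVP//B3LYP-D3(BJ)/def2-SVP in the gas phase for the formyl member, 18.7 kcal/mol, is lower than that for the acetoxy member, 22.3 kcal/mol. The blind forecast of 3.0 kcal/mol for the gap by which the formyl member would lie below the other, both barriers taken in electronic energy above the separated molecules at ωB97M-V/def2-TZVP//B3LYP-D3(BJ)/def2-SVP in the gas phase, came out 0.6 kcal/mol too small, which counts as a hit. Going from the formyl group to the acetoxy group on C8, the barrier in electronic energy above the separated molecules at ωB97M-V/def2-TZVP//B3LYP-D3(BJ)/def2-SVP in the gas phase of the acetoxy member lies 3.6 kcal/mol above that of the formyl member.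

What do the two transition states look like? Charges are IAO charges and bond orders are Wiberg bond orders in the IAO basis, at B3LYP-D3(BJ)/def2-SVP. The changed group stands on C8. The bond to ask about next is N7-C8, the one that ends on that carbon. N7-C8 at the transition state of the acetoxy member, 2.11 Å, is shorter than that bond at the transition state of the formyl member, 2.20 Å. The other forming bond is N5-C2, at the carbon with the two methyl groups. N5-C2 at the transition state of the acetoxy member, 2.20 Å, is longer than that bond at the transition state of the formyl member, 2.08 Å.

Each transition state can also be read on its own. N5-C2 at the transition state of the formyl member, 2.08 Å, is shorter than N7-C8, 2.20 Å. For progress along these two bonds, N5-C2 and N7-C8 are about equally far along at the transition state of the formyl member. N7-C8 at the transition state of the acetoxy member, 2.11 Å, is shorter than N5-C2, 2.20 Å. On the path as a whole, the transition state is early in both members.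

Charges come next, starting from the carbon that carries the group. At that carbon, the charge on C8 at the transition state of the acetoxy member, 0.03 e, is more positive than that at the transition state of the formyl member, -0.23 e. At the carbon with the two methyl groups, the charge on C2 at the transition state of the acetoxy member, 0.07 e, is more negative than that at the transition state of the formyl member, 0.13 e. On the two nitrogen ends of the azide, the charge on N5 at the transition state of the acetoxy member, -0.20 e, is more negative than that at the transition state of the formyl member, -0.17 e, and the charge on N7 at the transition state of the acetoxy member, -0.16 e, is more negative than that at the transition state of the formyl member, -0.13 e.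

Both steps end in the ring. For the step as a whole, the reaction energy in electronic energy between the separate, relaxed molecules of the two sides at ωB97M-V/def2-TZVP//B3LYP-D3(BJ)/def2-SVP in the gas phase for the acetoxy member, -32.6 kcal/mol, is lower than that for the formyl member, -27.6 kcal/mol.

Does the N7-C8 distance at the transition state go along with the barrier here?

In this pair the lower barrier in electronic energy above the separated molecules at ωB97M-V/def2-TZVP//B3LYP-D3(BJ)/def2-SVP in the gas phase goes with the longer N7-C8 distance at the transition state.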